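The bond to be made in `Clc1ccc(/[N:1]=[CH:3]/[CH:8]=[CH:7]\[CH3:4])cc1>>Clc1ccc([NH:1]/[CH:3]=[CH:8]\[CH:7]=[CH2:4])cc1` is H4-N1, and the bond to be broken is H4-C4. As drawn, from left to right, this step is a [1,5] sigmatropic shift of hydrogen from a methyl group, cis to the imine carbon and facing the lone pair of nitrogen, to the nitrogen of a 1-azadiene, giving a dienamine. The reactant holds an open chain of five heavy atoms, N1, C3, C8, C7 and C4, with C3-N1 and C7-C8 drawn as double bonds and C8-C3 as the single bond between them. N1 carries a para-chlorophenyl ring and no hydrogen. C3, C8 and C7 each carry one hydrogen, and C4 is the methyl carbon on C7, with H4 among its three hydrogens. Across C3-N1, the aryl ring and C8 stand trans. In the product, N1 bears the aryl ring, the former H4 and C3 through three single bonds: C3-N1 drops to a single bond, C8-C3 rises to a double bond, C7-C8 drops to a single bond and C4-C7 rises to a double bond. C4 is now a terminal methylene carbon with two hydrogens, and N1 and C7 stand cis across the new C8-C3 double bond. Gas phase, electronic energies, barriers from the reactant at its lowest located minimum; the geometries come from B3LYP-D3(BJ)/def2-SVP. This step's barrier reads 30.3 kcal/mol at M06-2X/def2-TZVP and 30.9 kcal/mol at ωB97M-V/def2-TZVP, a move by +0.6 kcal/mol. The median move among 193 steps of its class computed alike is +0.5 kcal/mol; between +0.2 kcal/mol and +0.8 kcal/mol fall eight of ten moves: this step lies inside that span. The class's median added to the barrier at M06-2X/def2-TZVP estimates the barrier at ωB97M-V/def2-TZVP for a next step computed alike, 0.3 kcal/mol being the allowance: eight of ten or more of the steps counted came within the allowance. The bare distance between this step's two barriers is 0.6 kcal/mol; after the median is added the sum, 30.8 kcal/mol, stands 0.1 kcal/mol away, within the allowance. This step belongs to the 193 steps counted.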